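What happens in this step, and how much does its barrier depend on the kind of calculation?

Look at the drawing, at the groups on the reacting atoms: `CC(O)[C:6](O[CH2:9][CH2:4][OH:8])=[O:2]>>CC(O)[C:6]1([OH:2])O[CH2:9]1.[O:8]=[CH2:4]`. This step is classed by the bonds that change in it: a carbon-carbon bond forms, a hydrogen-oxygen bond forms, a carbon-carbon bond breaks, a hydrogen-oxygen bond breaks, a carbon-oxygen single bond becomes a double bond and a carbon-oxygen double bond becomes a single bond; the other members are steps that start from one molecule, taken from two public data sets and computed anew, that share this pattern. The class takes in which changing bonds share an atom and leaves out all else in a structure; in size the members go up to 10 non-hydrogen atoms.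

The reactant is the hydroxyethyl ester of lactic acid. C6 is the ester carbon: it carries the carbonyl oxygen O2, the ester oxygen, and the carbon that bears the methyl and hydroxyl groups of the lactate part. The ester oxygen is bonded to the methylene carbon C9, C9 is bonded to the methylene carbon C4, and C4 bears the hydroxyl group made of O8 and H8 at the end of the chain.

Now the changes. H8 passes from O8 to O2: O8-H8 breaks and O2-H8 forms. C9-C4 breaks and C9-C6 forms. C4-O8 rises to a double bond and C6-O2 drops to a single bond. At the saddle point the reacting atoms C6, O2, H8, O8, C4 and C9 form a ring of six atoms.

Two molecules come out. One is formaldehyde, made of C4 and O8 with the two hydrogens of that methylene. The other holds a new ring of three atoms, C6, C9 and the ester oxygen, and C6 now bears a hydroxyl group on O2.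

The geometries come from B3LYP-D3(BJ)/def2-SVP; the barriers, electronic energies in the gas phase, count from the minimum at the reactant end of the path. 75.4 kcal/mol at B3LYP-D3(BJ)/def2-SVP, 76.6 kcal/mol at ωB97M-V/def2-TZVP: this step's barrier moves by +1.2 kcal/mol between the two. The 178 steps of its class computed alike show +4.3 kcal/mol in the median for that change, eight of ten between +1.9 kcal/mol and +7.0 kcal/mol: this step lies under the lower end of that span. The barrier at ωB97M-V/def2-TZVP of a next step computed alike is estimated by its barrier at B3LYP-D3(BJ)/def2-SVP with the class's median added, give or take 2.7 kcal/mol: it held in eight of ten or more of these steps. With nothing added this step's barrier at B3LYP-D3(BJ)/def2-SVP lies 1.2 kcal/mol from the one at ωB97M-V/def2-TZVP; the class's median brings it to 79.7 kcal/mol, which is 3.1 kcal/mol off: outside the allowance; for this one step adding the median widens the miss. The 178 steps counted include this step.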